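`C/[C:6](=[CH:5]\N)[CH:4]1[N:2]=[CH:1]1`

Two bonds have to be made in this rearrangement, C1-C6 and C1-C5, and one has to be given up, C1-C4. The starting material `C/[C:6](=[CH:5]\N)[CH:4]1[N:2]=[CH:1]1` carries a three-membered ring of C4, N2 and C1, attached through C4 to the alkene carbon C6; C6 also bears a methyl group, and its alkene partner C5 bears the amino group. In the drawn structures the ring carbon C1 is doubly bonded to N2. In the product `C[C:6]12[CH:1]([N:2]=[CH:4]1)[CH:5]2N` that same carbon is joined to both former alkene carbons. C6-C5 drops to a single bond. C1-N2 drops to a single bond, and C4-N2 rises to a double bond. C6 stays attached to C4 throughout, so the product is bicyclic: a three-membered ring of C1, C5 and C6 shares the C1-C6 edge with a four-membered ring of C6, C1, N2 and C4. The whole change is written as `C/[C:6](=[CH:5]\N)[CH:4]1[N:2]=[CH:1]1>>C[C:6]12[CH:1]([N:2]=[CH:4]1)[CH:5]2N`.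

The saddle point and the minima on both sides of it were optimised at B3LYP-D3(BJ)/def2-SVP in the gas phase, and every other level discussed below is a single point on those structures. Three questions are open for this case. How high is the barrier at the geometry's own level? What does the dispersion term contribute to it? What becomes of the number at the remaining level? On conventions, barriers are counted from the minimum at the reactant end of the path; unless something else is named they are given in electronic energy, in the gas phase, at B3LYP-D3(BJ)/def2-SVP.

With the geometries' own level, the optimised structures yield a barrier in electronic energy above the minimum at the reactant end of the path at B3LYP-D3(BJ)/def2-SVP in the gas phase that comes to 58.3 kcal/mol. The two end points of the path are separated by a 10.2 kcal/mol reaction energy in electronic energy between the minima at the two ends of the path at B3LYP-D3(BJ)/def2-SVP in the gas phase.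

The nearest level by name is the one with the dispersion correction left out. Here the calculation finds a barrier in electronic energy above the minimum at the reactant end of the path at B3LYP/def2-SVP//B3LYP-D3(BJ)/def2-SVP in the gas phase that comes to 58.4 kcal/mol, accompanied by a 10.2 kcal/mol reaction energy in electronic energy between the minima at the two ends of the path at B3LYP/def2-SVP//B3LYP-D3(BJ)/def2-SVP in the gas phase. As for the correction itself, at B3LYP-D3(BJ)/def2-SVP, in electronic energy, the D3(BJ) dispersion term moves the barrier, counted from the minimum at the reactant end of the path, by 0.0 kcal/mol, which counts as about the same.

The remaining level differs from the geometry's own in both its parts. The single points there give a barrier in electronic energy above the minimum at the reactant end of the path at ωB97M-V/def2-TZVP//B3LYP-D3(BJ)/def2-SVP in the gas phase that comes to 56.0 kcal/mol, and for the two minima a 7.4 kcal/mol reaction energy in electronic energy between the minima at the two ends of the path at ωB97M-V/def2-TZVP//B3LYP-D3(BJ)/def2-SVP in the gas phase. For this one saddle point, in electronic energy in the gas phase, the change from B3LYP-D3(BJ)/def2-SVP to ωB97M-V/def2-TZVP//B3LYP-D3(BJ)/def2-SVP lowers the barrier, counted from the minimum at the reactant end of the path, by 2.3 kcal/mol.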